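`C=C[N:1]=[N+:9]=[N-:5].CS(=O)(=O)[C:3](C)=[CH2:2]>>C=C[N:1]1[N:9]=[N:5][C@@:3](C)(S(C)(=O)=O)[CH2:2]1`

`C[N:1]=[N+:9]=[N-:5].CS(=O)(=O)[C:3](C)=[CH2:2]>>CS(=O)(=O)[C@:3]1(C)[N:5]=[N:9][N:1](C)[CH2:2]1`

Read from left to right, both reactions drawn here are of one class: each is a 1,3-dipolar cycloaddition of an azide to an alkene.

The one change between the two structures is the group on N1 of the azide: the vinyl member has a vinyl group there, and the methyl member has a methyl group. The rest of the two drawings is identical. Each azide is a chain of three nitrogens, N1, N9 and N5, with a formal plus charge on the middle atom N9 and a formal minus charge on the end atom N5. The partner in both members is one alkene: C2 is a bare methylene end, and C3 carries a methyl group and a methylsulfonyl group. Two bonds form in each member, N1-C2 and N5-C3. C2-C3 drops to a single bond, and N1-N9 drops to a single bond as well. Neither drawing has a bond that breaks completely. The changed group stands directly on N1, an atom that takes on a new bond. Each product is a triazoline, a ring of five atoms running N1, N9, N5, C3, C2, with a double bond between N9 and N5. In that ring, N1 keeps its vinyl or methyl group, and C3 keeps its methyl and methylsulfonyl groups.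

At 1.0 kcal/mol or less a gap counts as too close to call; either member's barrier starts from the separated molecules; every barrier below is an electronic energy in the gas phase; no structure is optimised anew for either level: the geometries are those of B3LYP-D3(BJ)/def2-SVP.

The vinyl member's barrier stands at 11.7 kcal/mol and the methyl member's at 9.8 kcal/mol at B3LYP-D3(BJ)/def2-SVP, a gap of 1.9 kcal/mol with the methyl member as the lower.

The vinyl member comes to a barrier of 19.0 kcal/mol at ωB97M-V/def2-TZVP, the methyl member to one of 16.2 kcal/mol; between the two lies a gap of 2.8 kcal/mol, the methyl member being the lower.

The barriers move by +7.3 kcal/mol for the vinyl member and by +6.4 kcal/mol for the methyl member between B3LYP-D3(BJ)/def2-SVP and ωB97M-V/def2-TZVP; the methyl member's barrier less the vinyl member's makes a gap of -1.9 kcal/mol before the change and of -2.8 kcal/mol after, a move of 0.9 kcal/mol.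

Over 648 counted pairs, made of 640 reactions of this class, by size, the median move is 6.3 kcal/mol for a barrier and 0.4 kcal/mol for a gap, and eight gaps of ten move by 0.8 kcal/mol or less; among the 382 pairs with a called gap at B3LYP-D3(BJ)/def2-SVP the order is the same at ωB97M-V/def2-TZVP for 328, the other way round for none and too close to call for 54; the count takes in this pair too.

As for a further pair of this class, the gap at B3LYP-D3(BJ)/def2-SVP stands for the gap at ωB97M-V/def2-TZVP, give or take 0.8 kcal/mol in eight cases of ten; a barrier by itself moves by 6.3 kcal/mol in the median, at least twice as far as a gap (0.4 kcal/mol); these numbers are on the change of level alone, not on how true either level is.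

Here the gap moves by 0.9 kcal/mol, which is beyond the allowance of 0.8 kcal/mol; the order of the two holds, with the methyl member the lower at B3LYP-D3(BJ)/def2-SVP as at ωB97M-V/def2-TZVP.

How often such an estimate holds was counted on some computed cases of the class; for further cases it may hold less often.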